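`C[SiH:5](C)[O:7]/[C:2](C(F)(F)F)=[CH:8]\[C:3](C(F)F)=[O:1]>>C[SiH:5](C)[O:1]/[C:3](C(F)F)=[CH:8]\[C:2](C(F)(F)F)=[O:7]`

`C[SiH:5](C)[O:7]/[C:2](C(F)(F)F)=[CH:8]\[C:3](CC#N)=[O:1]>>C[SiH:5](C)[O:1]/[C:3](CC#N)=[CH:8]\[C:2](C(F)(F)F)=[O:7]`

Each of the two reactions drawn here, read from left to right, is a 1,5-shift of a silyl group between the two oxygens of a silyl enol ether of a 1,3-dicarbonyl compound.

The single change between the two structures is the group on C3: a difluoromethyl group in the difluoromethyl member, a cyanomethyl group in the cyanomethyl member, where a methylene carbon carries a cyano group. Everything else in the two drawings is the same. Each starting molecule has a chain of three carbons, C2, C8 and C3, with a double bond between C2 and C8. C2 carries a trifluoromethyl group and O7. O7 carries the silyl group, whose silicon, Si5, bears two methyl groups and a hydrogen. C8 carries one hydrogen, and C3 is a ketone carbon, double-bonded to O1.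

In both reactions the silicon changes oxygens: the O1-Si5 bond forms and the O7-Si5 bond breaks. In the same step, C3-C8 rises to a double bond, C2-O7 rises to a double bond, O1-C3 drops to a single bond and C8-C2 drops to a single bond. The changed group stands on C3, which is bonded directly to O1, the oxygen that takes up the silicon. The group therefore sits next to an atom that gains a bond. Each product is again a silyl enol ether: O1 carries the silyl group, C3 is a carbon of the new double bond to C8, and C2 is now the ketone carbon, double-bonded to O7 and still bearing the trifluoromethyl group.

Both members' barriers are counted from the reactant at its lowest located minimum; no structure is optimised anew for either level: the geometries are those of B3LYP-D3(BJ)/def2-SVP; every barrier below is an electronic energy in the gas phase; no lower barrier is named where the two lie within 1.0 kcal/mol.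

At B3LYP-D3(BJ)/def2-SVP one finds a barrier of 11.0 kcal/mol for the difluoromethyl member and of 12.1 kcal/mol for the cyanomethyl member; the gap is 1.1 kcal/mol, and the lower barrier is the difluoromethyl member's.

At ωB97M-V/def2-TZVP, the difluoromethyl member has a barrier of 11.7 kcal/mol and the cyanomethyl member one of 11.4 kcal/mol; at 0.3 kcal/mol apart the two are too close to call.

The change from B3LYP-D3(BJ)/def2-SVP to ωB97M-V/def2-TZVP moves the difluoromethyl member's barrier by +0.7 kcal/mol and the cyanomethyl member's by -0.7 kcal/mol; taken as the cyanomethyl member's barrier less the difluoromethyl member's, the gap is +1.1 kcal/mol at B3LYP-D3(BJ)/def2-SVP and -0.3 kcal/mol at ωB97M-V/def2-TZVP, a move of 1.4 kcal/mol.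

Over 42 counted pairs, made of 51 reactions of this class, by size, the median move is 0.3 kcal/mol for a barrier and 0.3 kcal/mol for a gap, and eight gaps of ten move by 0.5 kcal/mol or less; counted over the 16 pairs whose gap is called at B3LYP-D3(BJ)/def2-SVP: the same order at ωB97M-V/def2-TZVP in 14, the other order in none, too close to call in 2; this pair is one of those counted.

As for a further pair of this class, the gap at ωB97M-V/def2-TZVP is estimated as the gap at B3LYP-D3(BJ)/def2-SVP, plus or minus 0.5 kcal/mol in eight cases of ten; a single barrier moves no further here than a gap: 0.3 kcal/mol in the median against 0.3 kcal/mol; these numbers leave aside how near either level comes to the truth.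

This pair's gap moves by 1.4 kcal/mol, beyond the 0.5 kcal/mol that eight of ten keep; the order of the two is called at B3LYP-D3(BJ)/def2-SVP and too close to call at ωB97M-V/def2-TZVP.

How often such an estimate holds was counted on some computed cases of the class; for further cases it may hold less often.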